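The forecaster's first thought, looking at `C[c:1]1[cH:3][n:2][nH][c:9]1O`, would be that C9 and N2 lie across the five-membered ring from one another, with only the nitrogen that bears hydrogen between them. Let us put the product next to it on the board: `C[C:1]1=[CH:3][N:2]2N[C:9]21O`. We read the drawings together. C9-N2 forms, and nothing leaves the molecule. The new bond closes a ring of three atoms, made of C9, N2 and the nitrogen that bears hydrogen. The remaining ring has four atoms: C9, C1, C3 and N2. C9 keeps its hydroxyl group, and C1 keeps its methyl group.

The forecaster reasoned that the stabilization of the planar ring would be given up entirely. It reasoned that two small rings would have to be paid for in addition. The hydroxyl and methyl groups were expected to give no help with that cost. The forecaster concluded that the barrier should be set by these two costs added to one another. The forecaster argued that the product should lie high above the reactant, so the transition state should look like the product. It reasoned that the C9-N2 distance should therefore already be well contracted at the saddle point.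

Now we turn to the calculation, geometry before energy. It locates a saddle point with a single imaginary frequency of 670i cm-1, and the path has a single stage. At that point the calculation gives C9-N2 at 1.83 Å at the transition state, and we can set it beside C9-N2 at 1.46 Å at the product end of the path. Before we talk about how the electrons are distributed, one convention: by bond order is meant the Wiberg bond order in the IAO basis, by charge the IAO charge, at B3LYP-D3(BJ)/def2-SVP. The calculation gives C9-N2 with a bond order of 0.47 at the transition state, and C9-N2 has covered 44% of the way to its product bond order. Around the four-membered ring we find C9-C1 with a bond order of 0.95, C1-C3 with a bond order of 1.67 and C3-N2 with a bond order of 1.16. For the charges, the calculation starts with a charge of 0.26 e on C9 at the reactant end of the path and a charge of -0.25 e on N2. At the saddle point it gives a charge of 0.46 e on C9 at the transition state and a charge of -0.39 e on N2.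

How high is all this? One more convention: energies are given in electronic energy at ωB97M-V/def2-TZVP//B3LYP-D3(BJ)/def2-SVP in the gas phase, unless something else is named, and a barrier is counted from the minimum at the reactant end of the path. According to the calculation, on this one geometry the barrier in electronic energy above the minimum at the reactant end of the path in the gas phase comes to 96.3 kcal/mol at B3LYP-D3(BJ)/def2-SVP, 93.1 kcal/mol at M06-2X/def2-TZVP and 91.2 kcal/mol at ωB97M-V/def2-TZVP. For the whole step the calculation gives a reaction energy of 73.6 kcal/mol in electronic energy between the minima at the two ends of the path at ωB97M-V/def2-TZVP//B3LYP-D3(BJ)/def2-SVP in the gas phase.

We go through the guesses one at a time. On the new bond: the blind forecast of 1.75 Å for C9-N2 at the transition state came out 0.08 Å too short, which counts as a hit. On the place of the saddle point along the path: the blind forecast that the transition state would be late does not hold: the transition state is central. On the height: the blind forecast of 68.0 kcal/mol for the barrier in electronic energy above the minimum at the reactant end of the path at ωB97M-V/def2-TZVP//B3LYP-D3(BJ)/def2-SVP in the gas phase came out 23.2 kcal/mol too low.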